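For the step `CN(C)C(=O)c1cc[n:7][c:1]([N:5]=[N+:2]=[N-:3])c1>>CN(C)C(=O)c1cc[n:7]2[c:1](c1)[n:5][n:2][n:3]2`, which bonds have to be made and changed at N7-N3, C1-N5 and N2-N3, and what does its barrier tell about a next step of the same class? As drawn, from left to right, this step is an azide-tetrazole ring closure.

One bond has to be made: N7-N3, between the ring nitrogen and the terminal nitrogen of the azide group. No link between two atoms is lost, since every connection drawn in the reactant stands again in the product. The bonds that change are C1-N5, N5-N2 and N2-N3, which all become aromatic, though N2-N3 stays double in the product's Kekulé form. The reactant is a pyridine ring with two substituents. N7 is the ring nitrogen and carries no substituent. C1, its ring neighbour, bears the azide group through N5, and the chain of three nitrogens runs from N5 through N2 to N3. N2 is drawn with a formal positive charge and N3 with a formal negative charge, while N5 is drawn neutral. The ring carbon opposite N7 bears the dimethylamide group, and a ring carbon carrying hydrogen stands between that carbon and C1. C1-N5 is drawn as a single bond in the reactant and as a ring bond in the product. N2-N3 is drawn as a double bond in the azide group and as a ring bond in the product. The product is a bicycle: a new five-membered ring of N7, C1, N5, N2 and N3, four nitrogens and one carbon, shares the edge between N7 and C1 with the six-membered ring. N7 now bears three ring bonds, N3 is bonded to both N2 and N7, and the formal charges of the azide group are gone.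

On geometries from B3LYP-D3(BJ)/def2-SVP throughout: electronic energies in the gas phase, with barriers from the reactant at its lowest located minimum. 20.4 kcal/mol at B3LYP-D3(BJ)/def2-SVP, 20.0 kcal/mol at ωB97M-V/def2-TZVP: this step's barrier moves by -0.4 kcal/mol between the two. The 355 steps of its class computed alike show -0.4 kcal/mol in the median for that change, eight of ten between -1.0 kcal/mol and +0.8 kcal/mol: this step lies inside that span. The class's median move, -0.4 kcal/mol, is small: what counts on a next step of this class computed alike is the allowance: the barrier at B3LYP-D3(BJ)/def2-SVP with the median added came within 1.2 kcal/mol of the barrier at ωB97M-V/def2-TZVP in eight of ten or more of these steps. Tried on this step: 20.0 kcal/mol expected, 20.0 kcal/mol found at ωB97M-V/def2-TZVP: off by 0.0 kcal/mol, inside the allowance.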